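`c1ccc([C:7]#[N+:2][S-:6])cc1.CC(C)[C:8]#[C:4]C`

Which bonds have to be made and broken between C7, N2, S6, C4 and C8 in `c1ccc([C:7]#[N+:2][S-:6])cc1.CC(C)[C:8]#[C:4]C>>CC(C)[c:8]1[s:6][n:2][c:7](-c2ccccc2)[c:4]1C`?

The step drawn here, read from left to right, is a 1,3-dipolar cycloaddition of a nitrile sulfide to an alkyne.

Two bonds form: C7-C4 and S6-C8. None of the drawn bonds breaks outright. C7-N2 and C4-C8 are triple bonds on the left of the drawing and ring bonds on the right.

What are the two molecules that meet? One reactant, `[S-:6][N+:2]#[C:7]c1ccccc1`, is benzonitrile sulfide: a chain of three atoms, C7, N2 and S6, with the formal plus charge on N2 and the formal minus charge on S6. The other, `CC#CC(C)C`, is an internal alkyne with unlike ends.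

What sits at the reacting atoms? C7 bears a phenyl group, and neither N2 nor S6 bears a substituent. On the alkyne, C4 bears a methyl group and C8 an isopropyl group.

What comes out? The product, `Cc1c(-c2ccccc2)nsc1C(C)C`, is an isothiazole, a five-membered ring of three carbons, one nitrogen and one sulfur, and it carries no formal charge.

Where do the substituents end up on that ring? The phenyl group on C7 and the methyl group on C4 stand on neighbouring ring carbons, and the isopropyl group on C8 stands next to S6.

The barriers told here are electronic energies, all at B3LYP-D3(BJ)/def2-SVP; as its zero a barrier has the separated molecules; no structure was relaxed in a solvent model: each such model acts on the gas-phase geometries as they are.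

The barrier of this step is 10.2 kcal/mol in the gas phase, 11.5 kcal/mol in a conductor-like polarizable continuum model of toluene, a shift of +1.3 kcal/mol with the change of medium.

In the class as counted, 413 steps, the median shift of the barrier is +1.3 kcal/mol; eight of ten lie between +1.0 kcal/mol and +2.0 kcal/mol; this step is one of the counted; it lies within that span.

When a further step of the class is taken up, to get the barrier in the conductor-like model of toluene, add 1.3 kcal/mol to the one in the gas phase, the margin being 0.7 kcal/mol, the span's greatest distance from the median; the margin is on the shift alone, not on how true the continuum model is; with 0.7 kcal/mol of margin on 1.3 kcal/mol, eight cases of ten share the sign of the shift, while its size runs from +1.0 kcal/mol to +2.0 kcal/mol.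

For the step at hand, 10.2 kcal/mol plus 1.3 kcal/mol gives 11.5 kcal/mol, the very value computed in the conductor-like model of toluene, to the tenth; with nothing added the gap would be 1.3 kcal/mol.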